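`CCC[C:5]1=[C:7](C#N)[C:9](=[O:2])[C:3](=[O:8])[O:10]1>>CCC[C:5]([C:7](C#N)=[C:9]=[O:2])=[O:10].[C-:3]#[O+:8]`

`Cc1ccc([C:5]2=[C:7](C#N)[C:9](=[O:2])[C:3](=[O:8])[O:10]2)cc1>>Cc1ccc([C:5]([C:7](C#N)=[C:9]=[O:2])=[O:10])cc1.[C-:3]#[O+:8]`

Taken from left to right as drawn, each of the two reactions is a loss of carbon monoxide from a furan-2,3-dione to an alpha-oxoketene.

The single change between the two structures: the propyl member carries a propyl group where the 4-methylphenyl member carries a 4-methylphenyl group. The atom labels serve for both reactions, so one account of the drawing will do.

Left-hand side of each: one molecule, a five-membered ring of one oxygen and four carbons. In ring order, O10 is bonded to C3, which carries O8 as a carbonyl; C3 is bonded to C9, which carries O2 as another carbonyl; C9 is bonded to C7, which bears the cyano group; C7 is double-bonded to C5; and C5 is bonded to O10.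

Right-hand side of each: two molecules. One is carbon monoxide, made of C3 and O8. The other is the open-chain alpha-oxoketene: C5 is a ketone carbon with O10 as its oxygen, C5 is bonded to C7, and C7 is double-bonded to C9, which is double-bonded to O2.

Two bonds break, O10-C3 and C3-C9, and the ring is gone. No bond appears between atoms that are unbonded on the left-hand side. O10-C5 rises to a double bond, C7-C5 drops to a single bond, C9-C7 rises to a double bond, and C3-O8 rises to a triple bond.

The varied group sits directly on C5, an atom whose bonds change, on both sides: on the left-hand side on the ring carbon bonded to O10, on the right-hand side on the ketone carbon. The propyl member joins it to C5 through a methylene carbon. The 4-methylphenyl member joins it through a carbon of the phenyl ring, with the methyl group para to that carbon.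

The four reaction energies are electronic energies, computed for the gas phase; two reaction energies within 1.0 kcal/mol of each other are too close to call; otherwise the more negative one is named as the lower; a reaction energy is, for both members, the difference between the separate, relaxed molecules of the two sides, left-hand side subtracted from right-hand side; the four numbers rest on the structures optimised at B3LYP-D3(BJ)/def2-SVP.

At B3LYP-D3(BJ)/def2-SVP the propyl member shows a reaction energy of 23.2 kcal/mol, the 4-methylphenyl member one of 27.7 kcal/mol, so that the propyl member lies 4.5 kcal/mol lower.

At B3LYP-D3(BJ)/def2-TZVP, 16.7 kcal/mol is computed as the reaction energy of the propyl member, 20.8 kcal/mol as that of the 4-methylphenyl member; the difference comes to 4.1 kcal/mol, and the lower value belongs to the propyl member.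

The difference, the 4-methylphenyl member's reaction energy less the propyl member's, is itself a reaction energy: that of a formal exchange, the 4-methylphenyl member's reaction run forwards and the propyl member's run backwards.

The propyl member's reaction energy shifts by -6.5 kcal/mol between B3LYP-D3(BJ)/def2-SVP and B3LYP-D3(BJ)/def2-TZVP; the 4-methylphenyl member's shifts by -6.9 kcal/mol; the difference reads +4.5 kcal/mol at B3LYP-D3(BJ)/def2-SVP and +4.1 kcal/mol at B3LYP-D3(BJ)/def2-TZVP and so changes by 0.4 kcal/mol.

Within the class (391 counted pairs from 284 reactions), the median shift of a reaction energy is 6.5 kcal/mol in size, the median change of a difference 0.3 kcal/mol; eight in ten differences change by 0.7 kcal/mol or less; 231 pairs can be ranked at B3LYP-D3(BJ)/def2-SVP, and at B3LYP-D3(BJ)/def2-TZVP the ranking is unchanged in 220, reversed in none and lost, as too close, in 11; this pair is one of the pairs counted for the class.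

On a further pair from this class, carry the difference at B3LYP-D3(BJ)/def2-SVP over unchanged; eight times out of ten the difference at B3LYP-D3(BJ)/def2-TZVP lies within 0.7 kcal/mol of that; in 220 of the 231 ranked pairs the lower member stays the same; single reaction energies are shifted at least twice as much, 6.5 kcal/mol against 0.3 kcal/mol in the median; the accuracy of either level is not what these counts test.

This pair's own difference changes by 0.4 kcal/mol between the two settings, within the rule's 0.7 kcal/mol; the ranking is the same both times: the propyl member lies lower at B3LYP-D3(BJ)/def2-SVP and at B3LYP-D3(BJ)/def2-TZVP.

How often such an estimate holds was counted on some computed cases of the class; for further cases it may hold less often.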